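How does the silyl group get from one oxygen to the other in this molecule, and how high is the barrier for that step?

Take the drawing and read the groups around the reacting atoms from it: `CC[C:2](=[O:7])/[C:6](Br)=[C:5](/C)[O:9][SiH:4](C)C>>CC/[C:2]([O:7][SiH:4](C)C)=[C:6](\Br)[C:5](C)=[O:9]`. As drawn, from left to right, this step is a 1,5-shift of a silyl group between the two oxygens of a silyl enol ether of a 1,3-dicarbonyl compound.

In the reactant, the silicon atom Si4 bears one hydrogen and two methyl groups, and its fourth bond runs to O9. O9 sits on C5, which also carries a methyl group and is joined by a double bond to C6. C6 carries the bromine atom, and its remaining bond goes to C2. C2 is the carbon of a ketone: it holds a double bond to O7 and carries an ethyl group. O7 is bonded to C2 alone. Read along the chain, the two oxygens are linked through three carbons, C2, C6 and C5, and the bromine stands on the middle one of these.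

The bromine, the ethyl group, the methyl groups and the hydrogen on silicon all keep their attachments between the two structures. The changes lie in the chain and at silicon. O7-Si4 forms and O9-Si4 breaks, so O9 ends up free of silicon. O7-C2 drops to a single bond, and O7 now stands between C2 and the silicon atom. C2-C6 rises to a double bond, and this new carbon-carbon double bond bears the ethyl group on C2 and the bromine on C6. C6-C5 drops to a single bond and C5-O9 rises to a double bond, and C5, with its methyl group, is now the carbon of a ketone.

Counted from the reactant at its lowest located minimum; in this class one molecule passes through the saddle point; all at B3LYP-D3(BJ)/def2-SVP, geometries and harmonic frequencies too, as an ideal gas at 298.15 K and 1 atm. Added here are the changes in zero-point energy and thermal enthalpy and the entropy term, which is minus the temperature times the change in entropy. 6.4 kcal/mol in electronic energy, 7.9 kcal/mol in free energy: a correction of +1.5 kcal/mol. The entropy term alone comes to +2.1 kcal/mol: a single molecule keeps its translation and nearly all its rotation on the way to the saddle point. Four in five of 106 counted reactions of the class show a correction from +0.4 kcal/mol to +2.2 kcal/mol, median +1.2 kcal/mol; here it lies inside that range. For a further reaction of the class: its electronic barrier plus 1.2 kcal/mol, margin 1.0 kcal/mol: enough in at least four of five counted reactions. Here: 6.4 kcal/mol plus 1.2 kcal/mol makes 7.6 kcal/mol, against 7.9 kcal/mol computed: 0.3 kcal/mol apart, inside the margin.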